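I read the drawing. The reaction of one member is `C[C:8]#[N+:1][CH2-:9].FC(F)(F)[C:4]1=[CH:5]CCCC1>>C[C:8]1=[N:1][CH2:9][C@:4]2(C(F)(F)F)CCCC[C@H:5]12`. The nitro member puts `O=[N+]([O-])[C:4]1=[CH:5]CCCC1` where the trifluoromethyl member has `FC(F)(F)[C:4]1=[CH:5]CCCC1`. Nothing else differs. Each of these alkenes is a six-membered ring with one ring double bond, C5-C4. C5 carries a hydrogen. C4 carries the group that varies, so the change sits directly on a reacting atom, one that gains a bond. The other partner, `[CH2-:9][N+:1]#[C:8]C`, is the same in both members: C9 is its methylene end, and C8 carries a methyl group. I see two bonds form, C8-C5 and C9-C4, while C5-C4 drops to a single bond and N1-C8 drops from a triple to a double bond. The products `CC1=NC[C@]2(C(F)(F)F)CCCC[C@H]12` and `CC1=NC[C@]2([N+](=O)[O-])CCCC[C@H]12` each have a five-membered ring fused to the six-membered ring.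

What should the group do? The forecaster pictured the same cycloaddition in both members, with the rate governed by how low the alkene's empty orbital sits. The forecaster reasoned that the nitro group would pull density out of the double bond by conjugation and lower that orbital strongly. It thought that a negative charge developing at C4 would spread onto the oxygens of the nitro group. The forecaster expected the trifluoromethyl group to withdraw through the bonds alone and to give C4 no such relief. The forecaster assumed that distorting the ring would cost about the same in both members. The forecaster concluded that the nitro member should have the lower barrier. The forecaster also guessed a size for the gap between the two barriers.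

Energies next. The setting, unless another is named: electronic energy, ωB97M-V/def2-TZVP//B3LYP-D3(BJ)/def2-SVP, the gas phase, with a barrier measured from the separated molecules. The blind forecast that the nitro member would have the lower barrier holds: the barrier in electronic energy above the separated molecules at ωB97M-V/def2-TZVP//B3LYP-D3(BJ)/def2-SVP in the gas phase for the nitro member, 1.6 kcal/mol, is lower than that for the trifluoromethyl member, 6.5 kcal/mol. On the size of the gap, the blind forecast of 5.0 kcal/mol for the gap by which the nitro member would lie below the other, both barriers taken in electronic energy above the separated molecules at ωB97M-V/def2-TZVP//B3LYP-D3(BJ)/def2-SVP in the gas phase, came out 0.1 kcal/mol too large, which counts as a hit. Side by side, the barrier in electronic energy above the separated molecules at ωB97M-V/def2-TZVP//B3LYP-D3(BJ)/def2-SVP in the gas phase of the nitro member lies 4.9 kcal/mol below that of the trifluoromethyl member.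

I turn to the transition states and read each one bond by bond. Bond orders are Wiberg bond orders in the IAO basis, at B3LYP-D3(BJ)/def2-SVP. The group stands on C4. The next bond to ask about is C9-C4. C9-C4 at the transition state of the trifluoromethyl member, 2.55 Å, is shorter than that bond at the transition state of the nitro member, 2.79 Å. Then I go to the other carbon of the double bond and its new partner, C8-C5. C8-C5 at the transition state of the trifluoromethyl member, 2.36 Å, is longer than that bond at the transition state of the nitro member, 2.24 Å. Now I ask how far each bond has come in its order. C8-C5 and C9-C4 are about equally far along at the transition state of the trifluoromethyl member. At the transition state of the nitro member, C9-C4 is less advanced than C8-C5. And the two bonds on average? The mean share of their change in bond order that the two forming bonds have made at the transition state of the trifluoromethyl member, 24%, and that at the transition state of the nitro member, 20%, are about the same. The transition state is early in both members. How evenly do the two bonds change in each member? The synchronicity at the transition state of the nitro member, 0.60, is smaller than that at the transition state of the trifluoromethyl member, 0.90. I look down the path to where the step ends. The reaction energy in electronic energy between the separate, relaxed molecules of the two sides at ωB97M-V/def2-TZVP//B3LYP-D3(BJ)/def2-SVP in the gas phase for the nitro member, -77.9 kcal/mol, is lower than that for the trifluoromethyl member, -76.7 kcal/mol. One more pair of barriers remains. The barrier in electronic energy above the separated molecules at B3LYP-D3(BJ)/def2-SVP in the gas phase for the trifluoromethyl member, 3.2 kcal/mol, is higher than that for the nitro member, -2.6 kcal/mol. Does the C8-C5 distance at the transition state go along with the barrier here?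

In this pair the lower barrier in electronic energy above the separated molecules at ωB97M-V/def2-TZVP//B3LYP-D3(BJ)/def2-SVP in the gas phase goes with the shorter C8-C5 distance at the transition state.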